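In `F[C:11](/[CH:4]=[CH:10]\[CH:8]=[CH:9]/[CH3:1])=[CH:7]\Cl` the H1-C1 bond on the methyl end has to break, and H1 needs a new carbon to bond to. Both routes from this one molecule share that break, and they part over where H1 goes. Along the chain from C1 run C9, C8, C10 and C4; then comes C11, which carries the fluorine, and C7, which carries the chlorine.

One route is the one-five hydrogen shift to ZZ-triene, drawn as `FC(=C\Cl)/[CH:4]=[CH:10]\[CH:8]=[CH:9]/[CH3:1]>>F/C(=C\Cl)[CH2:4]/[CH:10]=[CH:8]\[CH:9]=[CH2:1]`. Here H1-C4 forms and H1-C1 breaks. C1-C9 rises to a double bond and C8-C10 rises to a double bond, while C9-C8 drops to a single bond and C10-C4 drops to a single bond. C4 ends up carrying two hydrogens, and the double bond with the fluorine and the chlorine stays as drawn.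

The other route is the one-seven hydrogen shift to EZ-triene, drawn as `F[C:11](/[CH:4]=[CH:10]\[CH:8]=[CH:9]/[CH3:1])=[CH:7]\Cl>>F/[C:11](=[CH:4]/[CH:10]=[CH:8]\[CH:9]=[CH2:1])[CH2:7]Cl`. Here H1-C7 forms and H1-C1 breaks. The four changes along the stretch from C1 to C4 are those of the other route, and the chain carries the change on: C4-C11 rises to a double bond and C11-C7 drops to a single bond. C7 ends up carrying two hydrogens and the chlorine.

I want three answers. What do the two contacts to H1 look like at each transition state? How high is each barrier from the shared starting molecule? And what separates the two transition states?

Bond progress and charges come up next, and for those the bond orders are of Wiberg's kind, in the IAO basis and the charges are IAO charges, at B3LYP-D3(BJ)/def2-SVP. The route to C4 shows lengths of 1.46 Å for H1-C4 and 1.43 Å for H1-C1 at the transition state of the one-five hydrogen shift to ZZ-triene path. H1-C1 and H1-C4 are about equally far along at the transition state of the one-five hydrogen shift to ZZ-triene path. The route to C7 has lengths of 1.37 Å for H1-C7 and 1.37 Å for H1-C1 at the transition state of the one-seven hydrogen shift to EZ-triene path. H1-C1 and H1-C7 are about equally far along at the transition state of the one-seven hydrogen shift to EZ-triene path.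

Now the heights. Energies are given in electronic energy at ωB97M-V/def2-TZVP//B3LYP-D3(BJ)/def2-SVP in the gas phase, unless something else is named, and a barrier is counted from the reactant at its lowest located minimum. Set side by side, from the one-seven hydrogen shift to EZ-triene path to the one-five hydrogen shift to ZZ-triene path the barrier in electronic energy above the reactant at its lowest located minimum at ωB97M-V/def2-TZVP//B3LYP-D3(BJ)/def2-SVP in the gas phase goes up by 11.4 kcal/mol, from 29.1 kcal/mol to 40.5 kcal/mol. On these figures, the one-seven hydrogen shift to EZ-triene path is favoured over the one-five hydrogen shift to ZZ-triene path, of the paths computed. As for the products, the reaction energy in electronic energy between the separate, relaxed molecules of the two sides at ωB97M-V/def2-TZVP//B3LYP-D3(BJ)/def2-SVP in the gas phase on the one-five hydrogen shift to ZZ-triene path, 2.7 kcal/mol, is higher than that on the one-seven hydrogen shift to EZ-triene path, -0.8 kcal/mol.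

Where do the two transition states differ? Look at the bond that both routes break: H1-C1 at the transition state of the one-five hydrogen shift to ZZ-triene path, 1.43 Å, is longer than that bond at the transition state of the one-seven hydrogen shift to EZ-triene path, 1.37 Å. On position along the path, the transition state is central in both paths. What about the hydrogen in transit and the carbon it leaves? The charge on H1 at the transition state of the one-seven hydrogen shift to EZ-triene path, 0.17 e, is more positive than that at the transition state of the one-five hydrogen shift to ZZ-triene path, 0.14 e, while the charge on C1 at the transition state of the one-seven hydrogen shift to EZ-triene path, -0.34 e, and that at the transition state of the one-five hydrogen shift to ZZ-triene path, -0.34 e, are about the same. The receiving carbons show C4 with a charge of -0.23 e at the transition state of the one-five hydrogen shift to ZZ-triene path and C7 with a charge of -0.23 e at the transition state of the one-seven hydrogen shift to EZ-triene path.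

A second reading of the two barriers comes from the method behind the geometries: the barrier in electronic energy above the reactant at its lowest located minimum at B3LYP-D3(BJ)/def2-SVP in the gas phase on the one-seven hydrogen shift to EZ-triene path, 24.0 kcal/mol, is lower than that on the one-five hydrogen shift to ZZ-triene path, 40.2 kcal/mol.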